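`COC[C:1]1=[CH:5][CH:3]=[CH:9][C@@:4]1(C)[C:2](=O)OC>>COC[C:1]1=[C:4](C)[C@H:9]([C:2](=O)OC)[CH:3]=[CH:5]1`

`CO[C:2](=O)[C@@:4]1(C)[CH:9]=[CH:3][CH:5]=[C:1]1OC(C)C>>CO[C:2](=O)[C@@H:9]1[C:4](C)=[C:1](OC(C)C)[CH:5]=[CH:3]1`

Taken from left to right as drawn, the one reaction is a [1,5]-sigmatropic shift of an acyl group around a cyclopentadiene ring and so is the other.

The methoxymethyl member and the isopropoxy member share their skeleton: on the left-hand side of each stands a five-membered carbon ring with two double bonds, and the right-hand side has such a ring too. On the left, C4 carries a methyl group and the ester group, joined through the ester carbon C2, and the ring double bonds are C5-C1 and C9-C3. On the right, the ester group stands on C9, and C4 keeps the methyl group. C2-C9 forms and C2-C4 breaks, in both members. In the ring, C4-C1 rises to a double bond and C3-C5 rises to a double bond, while C5-C1 drops to a single bond and C9-C3 drops to a single bond. The one group that differs stands on C1: in the methoxymethyl member a methoxymethyl group, joined through its methylene carbon, and in the isopropoxy member an isopropoxy group, joined through its oxygen. It stands there on each side. C1 is an end of both C4-C1 and C5-C1; it is next to C4, an end of C2-C4, and two bonds from C9, an end of C2-C9.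

Right-hand side less left-hand side, taken between the reactant and the product, each at its lowest located minimum: that is either member's reaction energy; the structures of reactants and products were optimised once, at B3LYP-D3(BJ)/def2-SVP, and both levels use them; only the level changes; the reaction energies stay electronic and in the gas phase; a difference of 1.0 kcal/mol or less is too close to call; above that, the lower reaction energy is the more negative or less positive one.

At B3LYP/def2-SVP the methoxymethyl member shows a reaction energy of -3.3 kcal/mol, the isopropoxy member one of -0.9 kcal/mol; the difference comes to 2.4 kcal/mol, and the lower value belongs to the methoxymethyl member.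

At B3LYP-D3(BJ)/def2-SVP, -1.2 kcal/mol is computed as the reaction energy of the methoxymethyl member, -0.2 kcal/mol as that of the isopropoxy member: a difference of 1.0 kcal/mol, too close to call.

Subtracting the methoxymethyl member's reaction energy from the isopropoxy member's gives the energy of a formal exchange: the isopropoxy member's reaction forwards, the methoxymethyl member's backwards.

The methoxymethyl member's reaction energy shifts by +2.1 kcal/mol between B3LYP/def2-SVP and B3LYP-D3(BJ)/def2-SVP; the isopropoxy member's shifts by +0.7 kcal/mol: the difference goes from +2.4 kcal/mol to +1.0 kcal/mol, a change of 1.4 kcal/mol.

For this class the count runs over 155 pairs, which draw on 129 reactions: a pair's difference changes by a median of 0.3 kcal/mol, against 0.9 kcal/mol for a reaction energy alone, both as sizes; in eight pairs out of ten the change is 0.8 kcal/mol or less; for the 77 pairs that can be ranked at B3LYP/def2-SVP, the ranking at B3LYP-D3(BJ)/def2-SVP is the same in 66, reversed in none and too close to call in 11; this pair is part of that count.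

Looking ahead to the next pair of this class, no correction is applied: the difference at B3LYP/def2-SVP is taken over at B3LYP-D3(BJ)/def2-SVP, and eight times out of ten that misses by 0.8 kcal/mol or less; in 66 of the 77 ranked pairs the lower member stays the same; the 0.3 kcal/mol of a difference compares with 0.9 kcal/mol for a reaction energy on its own: at least double; the accuracy of either level is not what these counts test.

This pair's own difference changes by 1.4 kcal/mol between the two settings, outside the rule's 0.8 kcal/mol; at B3LYP/def2-SVP the lower reaction energy belongs to the methoxymethyl member; at B3LYP-D3(BJ)/def2-SVP the call is too close.

How often such an estimate holds was counted on some computed cases of the class; for further cases it may hold less often.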